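`Cl[C:9]#[N+:4][N-:2]c1ccccc1.COC(OC)[C:3]#[CH:6]>>COC(OC)[c:3]1[c:9](Cl)[n:4][n:2](-c2ccccc2)[cH:6]1`

`Cl[C:9]#[N+:4][N-:2]c1ccccc1.c1cc([C:3]#[CH:6])ccn1>>Cl[c:9]1[n:4][n:2](-c2ccccc2)[cH:6][c:3]1-c1ccncc1`

The two reactions shown share their class: either one, taken from left to right as drawn, is a 1,3-dipolar cycloaddition of a nitrile imine to an alkyne.

In both the dimethoxymethyl member and the 4-pyridyl member, the left-hand side holds the same nitrile imine: a chain of C9, N4 and N2, with a chlorine atom on C9, a triple bond between C9 and N4, a single bond between N4 and N2, a formal positive charge on N4, a formal negative charge on N2, and a phenyl group on N2. Beside it stands an alkyne, with a triple bond between C3 and C6 and a hydrogen atom on C6. The right-hand side of each reaction is one neutral molecule, a five-membered ring of C3, C9, N4, N2 and C6. Two bonds are new there: C9-C3 forms, and N2-C6 forms. No bond between labelled atoms breaks as drawn. The triple bonds of the left-hand side are absent there, C9-N4 and C3-C6 being ring bonds, and so are the formal charges on N4 and N2.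

The one group changed is the substituent on C3. In the dimethoxymethyl member it is a carbon bearing two methoxy groups and a hydrogen atom, bonded to C3 through that carbon. In the 4-pyridyl member it is a six-membered ring with one nitrogen atom, bonded to C3 through the ring carbon opposite that nitrogen. On both sides of each reaction this group stands directly on C3, one of the atoms whose bonds change.

The four numbers rest on the structures optimised at B3LYP-D3(BJ)/def2-SVP; the four reaction energies are electronic energies, computed for the gas phase; two reaction energies within 1.0 kcal/mol of each other are too close to call; otherwise the more negative one is named as the lower; either member's reaction energy is a difference between the separate, relaxed molecules of the two sides: right-hand side less left-hand side.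

At M06-2X/def2-TZVP the dimethoxymethyl member shows a reaction energy of -114.8 kcal/mol, the 4-pyridyl member one of -112.4 kcal/mol, so that the dimethoxymethyl member lies 2.4 kcal/mol lower.

Taken at ωB97M-V/def2-TZVP, the reaction energy is -119.0 kcal/mol in the dimethoxymethyl member's case and -116.7 kcal/mol in the 4-pyridyl member's, so that the dimethoxymethyl member lies 2.3 kcal/mol lower.

The difference, the 4-pyridyl member's reaction energy less the dimethoxymethyl member's, is what a formal exchange would cost or give: the 4-pyridyl member's reaction forwards together with the dimethoxymethyl member's backwards.

The dimethoxymethyl member's reaction energy shifts by -4.2 kcal/mol between M06-2X/def2-TZVP and ωB97M-V/def2-TZVP; the 4-pyridyl member's shifts by -4.3 kcal/mol; with its sign, the difference is +2.4 kcal/mol before and +2.3 kcal/mol after the change, 0.1 kcal/mol apart.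

For 114 pairs from 136 reactions of the class, by size, reaction energies shift by 4.3 kcal/mol in the median and differences change by 0.3 kcal/mol; eight in ten differences change by no more than 0.6 kcal/mol; of 89 pairs with a lower member at M06-2X/def2-TZVP, that member is still the lower at ωB97M-V/def2-TZVP in 85, the other one in none, and the call is too close in 4; this pair is part of that count.

For one more pair from the class, take the difference as it stands at M06-2X/def2-TZVP and use that value at ωB97M-V/def2-TZVP: eight pairs out of ten stay within 0.6 kcal/mol; the lower member stays the lower in 85 of 89 pairs that can be ranked; single reaction energies are shifted at least twice as much, 4.3 kcal/mol against 0.3 kcal/mol in the median; whether either level is right in itself, these counts do not say.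

In this pair the difference changes by 0.1 kcal/mol, within the rule's 0.6 kcal/mol; the dimethoxymethyl member stays the lower member, at M06-2X/def2-TZVP and at ωB97M-V/def2-TZVP.

How often such an estimate holds was counted on some computed cases of the class; for further cases it may hold less often.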